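`O=c1o[cH:9][cH:7][c:1](-c2ccccc2)[cH:8]1.[CH:4]#[CH:3]>>O=C1O[C@@H:9]2[CH:7]=[C:1](c3ccccc3)[C@H:8]1[CH:4]=[CH:3]2` and `O=c1o[cH:9][cH:7][c:1](C(F)(F)F)[cH:8]1.[CH:4]#[CH:3]>>O=C1O[C@@H:9]2[CH:7]=[C:1](C(F)(F)F)[C@H:8]1[CH:4]=[CH:3]2`.

One class holds both reactions shown: taken from left to right as drawn, either one is a Diels-Alder reaction of a 2-pyrone with an alkyne.

The phenyl member carries a phenyl group on C1 where the trifluoromethyl member carries a trifluoromethyl group, and this is the single change between the two reactions as drawn. The left-hand side of each reaction holds two molecules. One is the pyrone, a six-membered ring whose atoms in sequence are the carbonyl carbon, the ring oxygen, C9, C7, C1 and C8. The other is the alkyne, with C4 and C3 joined by a triple bond. The right-hand side holds one bicyclic molecule, in which three bridges join C8 and C9: C1 with C7, C4 with C3, and the carbonyl carbon with the ring oxygen. In both members two bonds form, C8-C4 and C9-C3, and no bond breaks. C7-C9 drops to a single bond, C8-C1 drops to a single bond, and C1-C7 rises to a double bond. C4-C3 is a double bond on the right-hand side. The changed group stands on C1 on both sides of each reaction. C1 is itself an atom whose bonds change, through C1-C7 and C8-C1. It is bonded to C8, which carries the new bond C8-C4, while C7 stands between C1 and C9, which carries the new bond C9-C3.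

Neither the kind of energy nor the medium changes: each number is an electronic reaction energy in the gas phase; at neither level is a structure relaxed again: reactants and products stand as optimised at B3LYP-D3(BJ)/def2-SVP; a difference of 1.0 kcal/mol or less is too close to call; above that, the lower reaction energy is the more negative or less positive one; for both members the reaction energy is taken between the separate, relaxed molecules of the two sides, right-hand side less left-hand side.

The phenyl member has a reaction energy of -32.6 kcal/mol at B3LYP/def2-SVP, the trifluoromethyl member one of -34.2 kcal/mol: the trifluoromethyl member is lower in reaction energy by 1.6 kcal/mol.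

For the reaction energy at B3LYP-D3(BJ)/def2-SVP the calculation returns -39.1 kcal/mol for the phenyl member and -40.4 kcal/mol for the trifluoromethyl member: a difference of 1.3 kcal/mol, and the trifluoromethyl member lies lower.

The trifluoromethyl member's reaction energy less the phenyl member's equals the energy of an exchange on paper, in which the trifluoromethyl member's reaction runs forwards and the phenyl member's backwards.

The shifts from B3LYP/def2-SVP to B3LYP-D3(BJ)/def2-SVP are -6.5 kcal/mol (the phenyl member) and -6.2 kcal/mol (the trifluoromethyl member); that takes the difference from -1.6 kcal/mol to -1.3 kcal/mol: a change of 0.3 kcal/mol.

The count for this class covers 550 pairs built from 320 reactions: signs aside, the median is 8.9 kcal/mol for a reaction energy's shift and 1.2 kcal/mol for a difference's change, and 2.3 kcal/mol bounds the change in eight pairs out of ten; ranking is possible at B3LYP/def2-SVP for 433 pairs: at B3LYP-D3(BJ)/def2-SVP the ranking comes out the same in 377, opposite in 4, too close to call in 52; the pairs counted for the class include this pair.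

If a further pair from the class is to be judged, no correction is applied: the difference at B3LYP/def2-SVP is taken over at B3LYP-D3(BJ)/def2-SVP, and eight times out of ten that misses by 2.3 kcal/mol or less; the ranking is kept in 377 of 433 ranked pairs; for a single reaction energy the median shift is 8.9 kcal/mol: at least twice a difference's 1.2 kcal/mol; what is measured is the change of level, not the error of either level.

The rule, applied to this pair, misses by 0.3 kcal/mol, within the 2.3 kcal/mol allowed; and the trifluoromethyl member keeps the lower reaction energy from B3LYP/def2-SVP to B3LYP-D3(BJ)/def2-SVP.

How often such an estimate holds was counted on some computed cases of the class; for further cases it may hold less often.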